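The forecaster could see the drawn structures, the bonds that change and the question put to it, and it could see no number of the calculation. The step as drawn is this: `[O:5]=[C:6](C)[O:8][C@@H:3]1[C@@H](/C=C/C(C)(C)C)OC(C)(O[C@H:4]1[C@H](C(=O)N[C@H]1CCCCNC1=O)OC)C>>[C@H]([C:4]1OC(C)(C)O[C@H](/C=C/C(C)(C)C)[CH:3]=1)(OC)C(=O)N[C@H]1CCCCNC1=O.[OH:5][C:6](C)=[O:8]`

In kind, the step is a loss of acetic acid from an acetate.

What do the structures offer? The reactant holds a six-membered ring with two oxygens and a carbon bearing two methyl groups. C4 and C3 are neighbours in that ring. C4 carries H4, a ring oxygen and the side chain with the methoxy group, and C3 carries the acetate through O8. O5 is the carbonyl oxygen of that acetate. In the products O5-H4 is a new bond, C3-O8 and C4-H4 are lost, and C4-C3 turns into a double bond. Within the acid, O8-C6 becomes double and C6-O5 becomes a single bond.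

What should a reader of these structures conclude? The forecaster pictured O5 reaching across to take H4 from C4 as the C3-O8 bond breaks. It reasoned that C3 would carry positive charge at the transition state and the leaving acetate negative charge. It argued that oxygens on both neighbouring ring carbons would make C3 a poor site for that charge, which should raise the barrier and keep the cleavage from running very far. The ring oxygen on C4 should make H4 a little more acidic, so the proton transfer should be somewhat more advanced. The forecaster expected a further cost from the twist of the ring that brings H4 and the acetate oxygen together. The forecaster concluded that the C3-O8 bond would be well broken but short of an ion pair. It expected the proton to sit roughly between C4 and O5.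

How high does the barrier lie? The neural network potential OrbMol v2 supplied energies and structures. The potential was fitted to ωB97M-V/def2-TZVPD. A small network taught on like steps at the potential's target DFT level adjusted the electronic energies and left the geometries unchanged. Gas-phase electronic energy is meant, counted from the path's first minimum. The climb comes out as a 47.1 kcal/mol barrier, and the blind guess of 50.0 kcal/mol for the barrier proved 2.9 kcal/mol too high. Next comes a 2.0 kcal/mol reaction energy, between the two end minima, where the products remain together as one complex. The path began from a single starting conformer.

How far have the bonds changed at the transition state? The Wiberg bond orders stem from GFN2-xTB. Around H4 the calculation finds a C4-H4 bond order of 0.53 at the transition state and an O5-H4 bond order of 0.27. The breaking bond to O8 stands at a C3-O8 bond order of 0.16. Around C6 the computed values are a C6-O5 bond order of 1.41 and an O8-C6 bond order of 1.51. Between the ring carbons stands a C4-C3 bond order of 1.31.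

What do the distances say? The carbon that gives up H4 shows C4-H4 at 1.10 Å at the reactant end of the path and a C4-H4 distance of 1.25 Å at the saddle point.

And the oxygen O8 on C3? The reactant has C3-O8 of length 1.45 Å at the path's start. The optimised structure of the saddle has C3-O8 of length 2.23 Å at the saddle point, and the guess of 2.10 Å for C3-O8 proved 0.13 Å too short.

What remains is the new bond to H4. In acetic acid the calculation gives O5-H4 at 0.98 Å at the product end of the path. Opposite it stands an O5-H4 distance of 1.45 Å at the saddle, and the guess of 1.25 Å for O5-H4 was 0.20 Å too short. Zero-point energy is missing from the electronic energies, and a hydrogen moves in this step.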